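I start with what is drawn. The left-hand molecule is `[CH2:3]=[N+:1]1CCC(=O)[N-:7]1`. Its ring has five members and holds a carbonyl group. N1 and N7 are bonded to each other in that ring. N7 bears the negative formal charge and stands next to the carbonyl carbon. N1 bears the positive formal charge and has a double bond out of the ring to C3, a methylene end. The right-hand molecule is `[CH2:9]=[N:5]CC(=O)OC`. N5 has a double bond to C9, also a methylene end. N5 also carries a methylene group, and that group carries the ester group.

I write the step down: `O=C1CC[N+:1](=[CH2:3])[N-:7]1.COC(=O)C[N:5]=[CH2:9]>>COC(=O)C[N:5]1[N:7]2C(=O)CC[N:1]2[CH2:3][CH2:9]1`. The step drawn here, read from left to right, is a 1,3-dipolar cycloaddition of an azomethine imine to an imine. This way round is one of two ways in which these two partners could add; calculation alone does not settle which way such partners take in an experiment.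

Now I read the bonds off the labels. Two bonds form: C3-C9 and N7-N5. C3-N1 drops to a single bond. C9-N5 drops to a single bond. N1, C3, C9, N5 and N7 end up in one new ring. This path runs through the endo transition state. The drawing leaves the rest open, so I go to the calculation.

I fix my terms now: the setting, unless another is named: electronic energy, B3LYP-D3(BJ)/def2-SVP, the gas phase, with a barrier measured from the complex of the two partners. Also, by bond order is meant the Wiberg bond order in the IAO basis, by charge the IAO charge.

On to the path. I watch C3-C9 and N7-N5. Once 1% of the stretch of the path in which the bonds change lies behind, the electronic energy at B3LYP-D3(BJ)/def2-SVP in the gas phase has come to 14.3 kcal/mol above the complex of the two partners; C3-C9 measures 2.62 Å (bond order 0.07), N7-N5 measures 2.70 Å (0.04).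

Where does the transition state lie? 34% of the stretch of the path in which the bonds change lies before the transition state. The transition state carries a 27.1 kcal/mol barrier in electronic energy above the complex of the two partners at B3LYP-D3(BJ)/def2-SVP in the gas phase. Beside it stands a 30.9 kcal/mol barrier in electronic energy above the complex of the two partners at ωB97M-V/def2-TZVP//B3LYP-D3(BJ)/def2-SVP in the gas phase.

How far have C3-C9 and N7-N5 come at that point? At the transition state the two forming bonds stand, on average, at 40% of their change in bond order; under 40% counts as early and over 60% as late, so it is central; the per cent of the stretch measures something else, the place on the way.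

Do C3-C9 and N7-N5 change together or one after the other? Along the path N7-N5 lags behind C3-C9.

At what place on the way does each of them reach the middle of its change? C3-C9 has made half of its change by 32% of the stretch of the path in which the bonds change, and N7-N5 has made half of its change by 58% of that stretch. The path has a single stage.

I go back to C3-C9 and N7-N5 once more. Once 75% of the stretch of the path in which the bonds change lies behind, the electronic energy at B3LYP-D3(BJ)/def2-SVP in the gas phase has come to 17.0 kcal/mol above the complex of the two partners; C3-C9 measures 1.56 Å (bond order 0.95), N7-N5 measures 1.77 Å (0.72).

From the point at 75% of that stretch the energy has 17.1 kcal/mol yet to fall to the minimum at the product end of the path. The step has a -0.1 kcal/mol reaction energy in electronic energy between the minima at the two ends of the path at B3LYP-D3(BJ)/def2-SVP in the gas phase.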